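`[N-:9]=[N+:2]=[O:7].CO[C:1]1=[CH:4]CCCC1>>CO[C@:1]12CCCC[C@H:4]1[O:7][N:2]=[N:9]2`

`[N-:9]=[N+:2]=[O:7].CC(=O)[C:1]1=[CH:4]CCCC1>>CC(=O)[C@:1]12CCCC[C@H:4]1[O:7][N:2]=[N:9]2`

The two reactions shown share their class: either one, taken from left to right as drawn, is a 1,3-dipolar cycloaddition of nitrous oxide to an alkene.

Both members share the partner on the left-hand side, nitrous oxide, a chain of N9, N2 and O7 with a formal negative charge on N9 and a formal positive charge on N2, and both carry a six-membered carbon ring whose double bond joins C1 and C4. The right-hand side of each reaction is a single molecule, in which a new ring of five atoms, C1, C4, O7, N2 and N9, shares the C1-C4 edge with the six-membered ring. That molecule has two bonds that the left-hand side lacks: O7-C4 forms and N9-C1 forms. The C1-C4 double bond drops to a single bond, O7-N2 drops to a single bond, and the formal charges are gone. The one changed group is the substituent on C1. In the methoxy member it is a methoxy group, bonded through its oxygen; in the acetyl member it is an acetyl group, bonded through its carbonyl carbon. On the left-hand side this group stands on C1, an alkene carbon, next to C4. On the right-hand side it stands on C1 again, the ring-fusion carbon that holds the new bond to N9, next to C4, which holds the new bond to O7.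

Both reaction energies are defined alike: the difference between the separate, relaxed molecules of the two sides, with the left-hand side subtracted; the four numbers rest on the structures optimised in the gas phase; reaction energies are ranked with their signs, the more negative being the lower, and not ranked at 1.0 kcal/mol or less apart; the reaction energies compared are electronic ones, from the single level B3LYP-D3(BJ)/def2-SVP.

The methoxy member has a reaction energy of -4.8 kcal/mol in the gas phase, the acetyl member one of -3.9 kcal/mol: a difference of 0.9 kcal/mol, too close to call.

Taken in a conductor-like polarizable continuum model of acetonitrile, the reaction energy is -6.7 kcal/mol in the methoxy member's case and -4.4 kcal/mol in the acetyl member's, so that the methoxy member lies 2.3 kcal/mol lower.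

Subtracting the methoxy member's reaction energy from the acetyl member's gives the energy of a formal exchange: the acetyl member's reaction forwards, the methoxy member's backwards.

The step from the gas phase to the conductor-like model of acetonitrile changes the reaction energy of the methoxy member by -1.9 kcal/mol and that of the acetyl member by -0.5 kcal/mol; the difference between the two changes by 1.4 kcal/mol, from +0.9 kcal/mol to +2.3 kcal/mol.

For 104 counted pairs from 119 reactions of the class, one reaction energy shifts by 1.8 kcal/mol and a pair's difference by 0.6 kcal/mol (median sizes); in eight pairs out of ten the difference changes by 1.3 kcal/mol at most; a lower member is named in the gas phase in 76 pairs; in the conductor-like model of acetonitrile that member stays lower in 65, gives way in 1, and the call is too close in 10; this pair is one of the pairs counted for the class.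

Looking ahead to the next pair of this class, take the difference in the conductor-like model of acetonitrile to be its value in the gas phase: within 1.3 kcal/mol of that value eight times out of ten; of the 76 ranked pairs the ranking survives in 65; a difference changes by 0.6 kcal/mol in the median, a reaction energy on its own shifts by 1.8 kcal/mol: at least twice as much; agreement between the two settings is counted; the accuracy of the continuum model is a separate matter.

This pair's own difference changes by 1.4 kcal/mol between the two settings, outside the rule's 1.3 kcal/mol; in the gas phase no lower member can be named, while in the conductor-like model of acetonitrile the methoxy member lies lower.

How often such an estimate holds was counted on some computed cases of the class; for further cases it may hold less often.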